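Notes to self, one step to remember: `c12c(c(N3c4ccccc4CCC3)ncn2)cc(NC(=O)/[CH:8]=[CH:3]/CC)c(c1)OC.[cH:4]1[cH:2]o[cH:5][cH:7]1>>[C@@H:8]1(C(Nc2c(cc3c(c(ncn3)N3c4ccccc4CCC3)c2)OC)=O)[C@@H:3](CC)[C@H:2]2[CH:4]=[CH:7][C@@H:5]1O2`.

On seeing the structures the forecaster reasoned that the furan would be a poor diene, because the reaction would sacrifice the stabilisation of its ring. The forecaster had the drawings, the bonds that change, the method and the questions, but no number. The forecaster pictured the carbon-carbon double bond of the amide as a dienophile with only moderate activation. It argued that an amide carbonyl would withdraw less strongly than an ester or ketone. It reasoned that the lone pair on nitrogen would compete with that pull. The forecaster thought that the ethyl group on C3 would hinder approach and donate electron density. The forecaster judged that nothing would help the reaction in the gas phase. It expected the large substrate to offer the furan some attraction at the saddle point. The forecaster concluded that acceptor activation would bring the barrier below that of furan with a simple alkene, and that the ethyl group would return some of the gain.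

On the geometry, the forecaster reasoned that the carbonyl group would polarise the alkene and make C3 the electrophilic terminus. It expected the C3-C2 distance to be shorter than the C8-C5 distance at the transition state. It argued that the ethyl group would temper this imbalance.

Now the calculation. The drawing shows a Diels-Alder reaction. Reading the drawing: C3 carries the ethyl group and C8 carries the amide carbonyl. In the product, C3-C2 and C8-C5 are new bonds, C3-C8 has dropped to a single bond, C4-C7 is a double bond, and the furan oxygen bridges C2 and C5.

Energies next. The structures and energies stem from a neural network potential, OrbMol v2. The potential mimics ωB97M-V with def2-TZVPD. Geometries and energies both include a correction from a small network taught on like steps at the potential's target DFT level. The scale is gas-phase electronic energy, from the isolated molecules. For this step the computation returns an activation barrier of 20.4 kcal/mol. The blind guess of 21.0 kcal/mol for the barrier lies 0.6 kcal/mol over the calculated value. For the whole step there is also a reaction energy that comes to -15.9 kcal/mol between the isolated, relaxed molecules of the two sides. A single initial conformer underlies the barrier.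

On to the bonds. GFN2-xTB supplied both the charges and the Wiberg bond orders. Between the two molecules the computed structure has C3-C2 with a bond order of 0.40 at the transition state and C8-C5 with a bond order of 0.32. The alkene bond appears as C3-C8 with a bond order of 1.44. Inside the furan ring the values are C2-C4 with a bond order of 1.30, C4-C7 with a bond order of 1.54 and C7-C5 with a bond order of 1.34.

Distances last. For scale, the finished bonds show C3-C2 measuring 1.55 Å at the product end and a C8-C5 distance of 1.56 Å at the product end of the path. Next comes a C3-C2 distance of 2.06 Å at the saddle point. The guess of 2.08 Å for C3-C2 is 0.02 Å longer than the calculated value. For the other bond the calculation yields a C8-C5 length of 2.19 Å at the transition state. The forecast of 2.32 Å for C8-C5 is 0.13 Å longer than the calculated value. The carbonyl group on the alkene lies away from the diene (exo), and the other approach is not told here.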